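The bonds to make and break can be read off `c1cc(cnc1)C#CCCC[N:9]1CC=C(c2ccccc2)CC1.[CH3:8][Br:5]>>C(#Cc1cccnc1)CCC[N@+:9]1([CH3:8])CC=C(c2ccccc2)CC1.[Br-:5]`: N9-C8 forms and C8-Br5 breaks. The change drawn is a displacement of halide from an alkyl halide by a tertiary amine. N9 sits in a six-membered ring with one carbon-carbon double bond, and that ring carries a phenyl group. A chain of three methylene groups runs from N9 to an alkyne that bears a pyridine ring. In the reactant N9 has three carbon neighbours and no charge. In the product it has four carbon neighbours and a formal positive charge, and Br5 stands alone as bromide. The alkyne and the phenyl and pyridine rings keep their bonds as drawn.

A chemist planning this step wants one number: how high does the barrier lie? And when somebody quotes that barrier, which kind of energy do they mean, and from which zero is it counted?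

To pin that down: the zero is the separate molecules, in gas-phase electronic energy, save where noted. Behind coordinates and energies stands the neural network potential OrbMol v2. This step shows a barrier that comes to 18.7 kcal/mol above the separate molecules, in electronic energy. The barrier comes from one initial conformer.

Bare electronic energy is the first kind to look at, and free energy is the next one on hand. The low modes are treated after Grimme: each vibration's entropy lies between that of a harmonic oscillator and that of a free rotor, the softer the vibration the closer to the rotor, while zero-point energy and enthalpy stay harmonic. Free energy (298 K and 1 atm, Grimme's treatment of low modes) in place of electronic energy lifts the barrier measured from the separated molecules by 13.4 kcal/mol. That leaves the same saddle point with a barrier that comes to 32.1 kcal/mol above the separate molecules, in free energy.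

From where is the barrier counted? The substrate and the bromomethane can also be taken as a pair lying together, and that gives a second zero for the same saddle point. From the complex of the two partners the electronic barrier is 6.3 kcal/mol higher than from the separated molecules. The step then shows a barrier that comes to 25.0 kcal/mol above the complex of the two partners, in electronic energy. With free energy on that same count, this step has a barrier that comes to 26.6 kcal/mol above the partners' complex, in free energy. The potential mimics ωB97M-V with def2-TZVPD.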